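`C[C:2]1(C)O[C:3]1(O)[OH:8].[CH2:4]=[CH2:7]`

Four bonds carry this reaction: C4-H8 forms, C2-C7 forms, O8-H8 breaks and C2-C3 breaks. The whole change is `C[C:2]1(C)O[C:3]1(O)[OH:8].[CH2:4]=[CH2:7]>>C[C:2](C)(O[C:3](O)=[O:8])[CH2:7][CH3:4]`. One reactant, `C[C:2]1(C)O[C:3]1(O)[OH:8]`, holds a ring of three atoms made of C2, C3 and an oxygen atom. C2 bears two methyl groups, and C3 bears two hydroxyl groups, one of which is the O8-H8 group. The other reactant is ethene, `[CH2:4]=[CH2:7]`, with the two methylene carbons C4 and C7. In the product, `C[C:2](C)(O[C:3](O)=[O:8])[CH2:7][CH3:4]`, C7 is bonded to C2 and C4 has become a methyl carbon that holds the former H8. The ring oxygen still links C2 and C3, and the small ring is gone. In the drawing, C3-O8 rises to a double bond, and C7-C4 drops to a single bond. The atoms C2, C3, O8, H8, C4 and C7 are joined in a closed chain by these six bonds, and the reacting atoms form a ring of six atoms at the transition state.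

The drawn structures leave several matters open. Does the path pass through one stage or through several? Where on it does the transition state lie, and how high is it? Do the hydrogen shift and the opening of the small ring proceed side by side? To follow the bonds a scale is needed: by bond order is meant the Wiberg bond order in the IAO basis, by charge the IAO charge. For the energies, the level is B3LYP-D3(BJ)/def2-SVP in the gas phase and the energies are given in electronic energy, unless something else is named; a barrier is counted from the complex of the two partners.

As to the course of the path, the path runs in one stage. The place to look near the reactant end is the pair of contacts between the two molecules, H8 toward C4 and C7 toward C2, beside the two bonds of the diol that are to be given up. In the calculation, 2% into the stretch of the path in which the bonds change, the electronic energy at B3LYP-D3(BJ)/def2-SVP in the gas phase stands at 19.0 kcal/mol above the complex of the two partners; C4-H8 is 1.79 Å long (bond order 0.08), C2-C7 is 2.51 Å long (0.04), O8-H8 is 0.98 Å long (0.77), C2-C3 is 1.55 Å long (0.86).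

The next question is where the top of the profile stands. On the computed path, the transition state lies at 33% of the stretch of the path in which the bonds change, and judged by how far the bond changes have come, the transition state is central. The two new bonds can be compared there: at the transition state, C4-H8 is further along than C2-C7. The bond that releases H8 can be set against the new carbon-carbon bond as well: at the transition state, C2-C7 is less advanced than O8-H8. The height of this point is a barrier in electronic energy above the complex of the two partners at B3LYP-D3(BJ)/def2-SVP in the gas phase that comes to 40.4 kcal/mol. A single-point energy on the same geometry yields a barrier in electronic energy above the complex of the two partners at ωB97M-V/def2-TZVP//B3LYP-D3(BJ)/def2-SVP in the gas phase that comes to 47.6 kcal/mol.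

The two bonds of the diol are the next thing to ask about. According to the bond orders, along the path O8-H8 and C2-C3 change together.

Beyond the top, what remains to inspect is the distance between C2 and C7, the distance between C2 and C3, and the position of H8 between O8 and C4. Toward the product end, 77% into the stretch of the path in which the bonds change, the electronic energy at B3LYP-D3(BJ)/def2-SVP in the gas phase stands at 4.2 kcal/mol above the complex of the two partners; C4-H8 is 1.10 Å long (bond order 0.90), C2-C7 is 2.06 Å long (0.81), O8-H8 is 1.80 Å long (0.04), C2-C3 is 2.05 Å long (0.09).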